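`CC(=O)[N-:1]/[N+:9](C)=[N:3]/C.CO[CH:8]=[CH2:2]`

The ring of atoms in which the bonds change is made up of N1, N9 and N3 of the azimine and C2 and C8 of the alkene in `CC(=O)[N-:1]/[N+:9](C)=[N:3]/C.CO[CH:8]=[CH2:2]>>CO[C@@H:8]1[N:1](C(C)=O)[N:9](C)[N:3](C)[CH2:2]1`. The step drawn here, read from left to right, is a 1,3-dipolar cycloaddition of an azimine to an alkene. At the saddle point these reacting atoms form a ring of five atoms, and the transition state is exo with respect to the methoxy group. The azimine `C/[N:3]=[N+:9](\C)[N-:1]C(C)=O` is an open chain of three nitrogen atoms. Its end atom N1 bears the acetyl group and the formal negative charge, the middle atom N9 bears a methyl group and the formal positive charge, and the other end atom N3 bears a methyl group and is joined to N9 by a double bond. The alkene `[CH2:2]=[CH:8]OC` has the double bond C2-C8: C8 bears the methoxy group and one hydrogen, and C2 is a methylene end. N3-C2 forms and N1-C8 forms in the same step, N3-N9 drops to a single bond, and C2-C8 drops to a single bond. The new ring of the product `CO[C@H:8]1[CH2:2][N:3](C)[N:9](C)[N:1]1C(C)=O` holds three adjacent nitrogen atoms and two carbon atoms and carries no formal charge, and C8, the ring carbon with the methoxy group, is now a stereocentre. The two barriers are taken from the separated molecules; one level serves throughout, B3LYP-D3(BJ)/def2-SVP, for geometries and harmonic frequencies too; free energies are for ideal gases at 1 atm each, 298.15 K; in this class two molecules meet at the saddle point. To the electronic barrier are added the changes in zero-point energy and thermal enthalpy and the entropy term, which is minus the temperature times the change in entropy. A correction of +15.3 kcal/mol leads from this step's barrier of 5.0 kcal/mol in electronic energy to 20.3 kcal/mol in free energy. At the saddle point the two partners travel and tumble as one body; the free motion that is lost shows in the entropy term, +14.6 kcal/mol by itself. 198 steps counted for the class: a median correction of +15.4 kcal/mol, four in five between +14.1 kcal/mol and +16.4 kcal/mol; this step's correction lies inside that range. With 15.4 kcal/mol added, the electronic barrier met the barrier in free energy within 1.3 kcal/mol in at least four of five counted steps; the same serves for a further step of the class. On this step the rule predicts 20.4 kcal/mol, the calculation finds 20.3 kcal/mol, 0.1 kcal/mol away, inside the margin.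

How often such an estimate holds was counted on some computed cases of the class; for further cases it may hold less often.

For steps of this kind the more reliable ωB97M-V/def2-TZVP puts the electronic barrier about 7 kcal/mol higher than B3LYP-D3(BJ)/def2-SVP does, which would make it about 12 kcal/mol for this step.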